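I look at the drawing and at nothing else for now. The nitrone `C/[CH:2]=[N+:5](/C)[O-:8]` carries a methyl group and one hydrogen on C2. N5 carries a second methyl group and a formal positive charge, and O8 sits on N5 with a formal negative charge. The alkyne `c1coc([C:3]#[CH:7])c1` has its triple bond between C3 and C7. C7 is the terminal carbon and carries one hydrogen. C3 carries the 2-furyl group. I write the whole step out: `C/[CH:2]=[N+:5](/C)[O-:8].c1coc([C:3]#[CH:7])c1>>C[C@@H:2]1[N:5](C)[O:8][C:3](c2ccco2)=[CH:7]1`.

Which atoms meet? C2 meets C7, and O8 meets C3. Two bonds form: C2-C7 and O8-C3. C2-N5 drops to a single bond, and C3-C7 drops from a triple to a double bond. The reacting atoms C2, N5, O8, C3 and C7 make a ring of five atoms at the transition state.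

What changes across the series? Only the group on C3. The other three alkynes are `[CH:7]#[C:3]C(F)F`, `[CH:7]#[C:3]c1ccoc1` and `[CH:7]#[C:3]C1OCCO1`. Each group sits directly on C3, the atom that O8 must reach. I sort them by the atom bonded to C3. In the two furyl groups it is a ring carbon with no hydrogen. In the 2-furyl group that carbon is bonded to the ring oxygen and one ring carbon. In the 3-furyl group it is bonded to two ring carbons. In the other two groups the atom on C3 is a carbon with one hydrogen. The difluoromethyl group has two fluorines on that carbon. The 1,3-dioxolan-2-yl group has two ring oxygens on it, in a five-membered ring.

Now the forecaster's reasoning, from the structures alone. The forecaster reasoned that the 2-furyl group would conjugate strongly with the triple bond. The forecaster expected that the 2-furyl member would have the lowest barrier. The forecaster thought that conjugation in the 3-furyl group would be weaker. Its barrier should sit above the 2-furyl one. The forecaster argued that the difluoromethyl group would activate the alkyne by induction alone. That member should lie above both furyl members. The 1,3-dioxolan-2-yl group would offer no conjugation, and its oxygen lone pairs might repel O8 as it closes onto C3. The forecaster expected that this member would have the highest barrier.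

Before any number I fix the convention: unless something else is named, barriers are counted from the complex of the two partners and given in electronic energy, in the gas phase, at ωB97M-V/def2-TZVP//B3LYP-D3(BJ)/def2-SVP.

The blind forecast that the barriers would rise in the order the 2-furyl member, the 3-furyl member, the difluoromethyl member and the 1,3-dioxolan-2-yl member does not hold: in rising order of the barrier in electronic energy above the complex of the two partners at ωB97M-V/def2-TZVP//B3LYP-D3(BJ)/def2-SVP in the gas phase: the difluoromethyl member, 17.1 kcal/mol; the 1,3-dioxolan-2-yl member, 18.8 kcal/mol, and the 3-furyl member, 19.4 kcal/mol, about the same; the 2-furyl member, 21.0 kcal/mol.

Across the four members the calculation leaves me with a range of 3.9 kcal/mol between the lowest and the highest value of the barrier in electronic energy above the complex of the two partners at ωB97M-V/def2-TZVP//B3LYP-D3(BJ)/def2-SVP in the gas phase in the series.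

I take one quantity at a time. The reaction energy comes next. In the calculation, in rising order of the reaction energy in electronic energy between the minima at the two ends of the path at ωB97M-V/def2-TZVP//B3LYP-D3(BJ)/def2-SVP in the gas phase: the difluoromethyl member, -45.5 kcal/mol, and the 1,3-dioxolan-2-yl member, -45.3 kcal/mol, about the same; the 3-furyl member, -43.6 kcal/mol; the 2-furyl member, -42.4 kcal/mol.

Does the reaction energy go along with the barrier here?

Among the four members, in every pair that differs in both, the lower barrier in electronic energy above the complex of the two partners at ωB97M-V/def2-TZVP//B3LYP-D3(BJ)/def2-SVP in the gas phase goes with the lower reaction energy between the minima at the two ends of the path; in one further pair the barrier differs though the reaction energy does not.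

Now I turn to the forming bonds and their measure: bond orders are Wiberg bond orders in the IAO basis, at B3LYP-D3(BJ)/def2-SVP. The transition state is early in all four members.

How evenly do the two forming bonds change? The optimised structures carry a synchronicity of 0.74 at the transition state of the 2-furyl member and a synchronicity of 0.90 at the transition state of the difluoromethyl member. Beside them stand a synchronicity of 0.85 at the transition state of the 3-furyl member and a synchronicity of 0.91 at the transition state of the 1,3-dioxolan-2-yl member.

How far along are the bonds in the two furyl members? On average the two forming bonds stand at 30% of their change in bond order at the transition state of the 2-furyl member, and on average the two forming bonds stand at 31% of their change in bond order at the transition state of the 3-furyl member.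

I finish with the 2-furyl member by itself. C2-C7 has covered 37% of the way to its product bond order at the transition state of the 2-furyl member, and O8-C3 has covered 22% of the way to its product bond order. At the transition state of the 2-furyl member, O8-C3 is less advanced than C2-C7.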